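Both reactions start from the same ring partner, `O=C1C=CC(=O)[C:3](Br)=[CH:4]1`. In it, C3 carries the bromine and C4 carries a hydrogen, and these two atoms share the ring double bond between the two carbonyl groups. The open-chain partner is `[CH2:8]=[CH:7]/[CH:5]=[CH:2]/F` in the fluoro member and `[CH2:8]=[CH:7]/[CH:5]=[CH:2]/OC` in the methoxy member. Its four carbons run C2, C5, C7, C8, with the methylene end at C8 and the varied group on C2. That group sits directly on a reacting atom, one that gains a bond. Two bonds form, C8-C4 and C2-C3, and the reacting atoms make a ring of six atoms, exo in both members. C2-C3 joins the carbon bearing the varied group to the carbon bearing the bromine.

What should swapping the fluoro group for the methoxy group do to the barrier? The forecaster reasoned that the barrier would hang on how well the chain could give electrons to the ring partner. It thought the fluoro group would do little for that. It expected the methoxy group to push electrons strongly into the chain. The forecaster concluded that the methoxy member would have the lower barrier, and it guessed a size for the gap.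

Energies are given in electronic energy at ωB97M-V/def2-TZVP//B3LYP-D3(BJ)/def2-SVP in the gas phase, unless something else is named, and a barrier is counted from the separated molecules. The blind forecast that the methoxy member would have the lower barrier holds: the barrier in electronic energy above the separated molecules at ωB97M-V/def2-TZVP//B3LYP-D3(BJ)/def2-SVP in the gas phase for the methoxy member, 13.2 kcal/mol, is lower than that for the fluoro member, 17.0 kcal/mol. On the size of the gap, the blind forecast of 5.0 kcal/mol for the gap by which the methoxy member would lie below the other, both barriers taken in electronic energy above the separated molecules at ωB97M-V/def2-TZVP//B3LYP-D3(BJ)/def2-SVP in the gas phase, came out 1.2 kcal/mol too large, which counts as a hit. From one member to the other, the barrier in electronic energy above the separated molecules at ωB97M-V/def2-TZVP//B3LYP-D3(BJ)/def2-SVP in the gas phase of the fluoro member lies 3.8 kcal/mol above that of the methoxy member.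

The charges are IAO charges and the bond orders are of Wiberg's kind, in the IAO basis, at B3LYP-D3(BJ)/def2-SVP. The varied group stands on C2, and C2-C3 is the bond to ask about, beside C8-C4. At the transition state of the fluoro member, C8-C4 is further along than C2-C3, and at the transition state of the methoxy member, C2-C3 is less advanced than C8-C4.

How evenly do the two forming bonds change? The synchronicity at the transition state of the fluoro member, 0.75, is larger than that at the transition state of the methoxy member, 0.47. The two members are about the same in the mean share of their change in bond order that the two forming bonds have made, the charge on C8 and the charge on C4, all at the transition state.

And where on the path do the two saddle points stand? The transition state is early in both members.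

What charge sits on the two atoms of C2-C3 in each member? The charge on C2 at the transition state of the fluoro member, 0.19 e, is more positive than that at the transition state of the methoxy member, 0.12 e, and the charge on C3 at the transition state of the methoxy member, -0.16 e, is more negative than that at the transition state of the fluoro member, -0.13 e.

Where does the step end in each member? The reaction energy in electronic energy between the separate, relaxed molecules of the two sides at ωB97M-V/def2-TZVP//B3LYP-D3(BJ)/def2-SVP in the gas phase for the fluoro member, -44.7 kcal/mol, is lower than that for the methoxy member, -39.5 kcal/mol.

What do the barriers look like with the method used for the geometries? The barrier in electronic energy above the separated molecules at B3LYP-D3(BJ)/def2-SVP in the gas phase for the methoxy member, 5.8 kcal/mol, is lower than that for the fluoro member, 10.8 kcal/mol.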